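`COc1ccc(/[CH:6]=[N+:4](/C)[O-:5])cc1.C1[CH:8]=[CH:7]1>>COc1ccc([C@@H:6]2[N:4](C)[O:5][C@H:7]3C[C@@H:8]23)cc1`

`C/[CH:6]=[N+:4](/C)[O-:5].C1[CH:8]=[CH:7]1>>C[C@@H:6]1[N:4](C)[O:5][C@H:7]2C[C@@H:8]12`

As drawn, from left to right, either reaction is a 1,3-dipolar cycloaddition of a nitrone to an alkene.

Same in both: the alkene and the nitrone core. The alkene is cyclopropene, a three-membered ring of C7, C8 and one methylene carbon, with the double bond between C8 and C7. The nitrone core is the chain C6, N4, O5. C6 is double-bonded to N4 and holds one hydrogen, N4 carries a methyl group and a formal plus charge, and O5 sits on N4 through a single bond and carries a formal minus charge. Note for later: the methyl on N4 is common to both reactions, so it isn't the change.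

Two bonds form, alike in both reactions: C6-C8 and O5-C7. C6-N4 drops to a single bond, and so does C8-C7. The formal charges on N4 and O5 are gone in the drawn products.

The one changed group sits on C6, directly on an atom that gains a bond. The 4-methoxyphenyl member has a benzene ring there, attached to C6 and with a methoxy group para to that attachment. The methyl member has a methyl group there.

Each product is a neutral bicycle: a five-membered isoxazolidine ring of C6, N4, O5, C7 and C8, fused along C8-C7 to the three-membered ring, whose methylene carbon stays in place.

For either member a barrier is the height above the separated molecules; gaps of 1.0 kcal/mol or less are left uncalled; each structure is optimised at B3LYP-D3(BJ)/def2-SVP, and the harmonic frequencies are computed on it at the same level; the numbers compared are barriers at B3LYP-D3(BJ)/def2-SVP in the gas phase; a zero-point-corrected energy holds the electronic energy and the zero-point energy of the harmonic vibrations.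

In electronic energy the barrier is 5.7 kcal/mol for the 4-methoxyphenyl member and 4.3 kcal/mol for the methyl member; the gap is 1.4 kcal/mol, and the lower barrier is the methyl member's.

For the 4-methoxyphenyl member the barrier in the zero-point-corrected energy is 6.9 kcal/mol, for the methyl member it is 6.0 kcal/mol; at 0.9 kcal/mol apart the two are too close to call.

With the change of the kind of energy the 4-methoxyphenyl member's barrier moves by +1.2 kcal/mol and the methyl member's by +1.7 kcal/mol; the methyl member's barrier less the 4-methoxyphenyl member's makes a gap of -1.4 kcal/mol before the change and of -0.9 kcal/mol after, a move of 0.5 kcal/mol.

Across 161 counted pairs of 208 reactions in this class, the median size of a barrier's move is 1.6 kcal/mol, that of a gap's move 0.2 kcal/mol; 0.4 kcal/mol or less holds for eight of ten gaps; where the gap is called in electronic energy, in 97 pairs, the order holds in the zero-point-corrected energy in 88, turns in none and is too close to call in 9; the count holds this pair too.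

For a further pair of this class, the gap in electronic energy carries over to the zero-point-corrected energy as it is, within 0.4 kcal/mol in eight cases of ten; a barrier by itself moves by 1.6 kcal/mol in the median, at least twice as far as a gap (0.2 kcal/mol); these numbers are on the change of the kind of energy alone, not on how true the harmonic treatment is.

This pair's own move of the gap, 0.5 kcal/mol, lies beyond the 0.4 kcal/mol of eight in ten; the pair's order, called in electronic energy, comes too close to call in the zero-point-corrected energy.

How often such an estimate holds was counted on some computed cases of the class; for further cases it may hold less often.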